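How high is the barrier of the step `C=CC[N:9]=[N+:5]=[N-:1].COC[C:6]#[CH:7]>>C=CC[n:9]1[n:5][n:1][c:6](COC)[cH:7]1`, and how does its number depend on the kind of energy quoted?

N9 carries the allyl group, N5 stands in the middle of the azide, and N1 is its open end. C7 is the alkyne carbon that bears hydrogen, and C6 bears the methoxymethyl group, with a saturated carbon between C6 and the ether oxygen. The bonds N9-C7 and N1-C6 form. The drawn product holds a five-membered ring, with the allyl group on a nitrogen and the methoxymethyl group on a carbon. The step drawn here, read from left to right, is a 1,3-dipolar cycloaddition of an azide to an alkyne.

The forecaster judged both partners to be essentially unactivated. It reasoned that the allyl azide would behave as a plain alkyl azide. It thought that the oxygen of the alkyne partner would exert a mild inductive pull and offer no conjugation to narrow the frontier orbital gap. The forecaster expected no strong donor-acceptor pairing to help. It expected the cost of bending the linear azide and alkyne to be the main part of the barrier. The barrier should be that of a thermal azide addition to a simple alkyne. The forecaster expected a strongly negative reaction energy. It reasoned that two pi bonds would be traded for two new sigma bonds and that a triazole ring would be created. The forecaster reasoned that the azide's loss of cumulated bonding would cost relatively little.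

Unless something else is named, an energy here is an electronic energy at ωB97M-V/def2-TZVP on geometries from B3LYP-D3(BJ)/def2-SVP in the gas phase and a barrier is counted from the separated molecules. The calculation gives a barrier of 18.0 kcal/mol above the separated molecules, in electronic energy at ωB97M-V/def2-TZVP//B3LYP-D3(BJ)/def2-SVP in the gas phase. The blind forecast of 25.0 kcal/mol for the barrier in electronic energy above the separated molecules at ωB97M-V/def2-TZVP//B3LYP-D3(BJ)/def2-SVP in the gas phase proved 7.0 kcal/mol too high.

Now the kind of energy. Zero-point energy is the vibrational energy that a molecule keeps even in its lowest state. With this term the climb comes out as a barrier of 18.7 kcal/mol above the separated molecules, in electronic energy with zero-point energy at ωB97M-V/def2-TZVP//B3LYP-D3(BJ)/def2-SVP in the gas phase. At B3LYP-D3(BJ)/def2-SVP in the gas phase, electronic energy with zero-point energy in place of electronic energy moves the barrier, counted from the separated molecules, by 0.7 kcal/mol: the two values count as about the same. Enthalpy comes next, with a barrier of 18.3 kcal/mol above the separated molecules, in enthalpy at ωB97M-V/def2-TZVP//B3LYP-D3(BJ)/def2-SVP in the gas phase. Free energy in the harmonic treatment brings a barrier of 31.0 kcal/mol above the separated molecules, in free energy (harmonic, 1 atm) at ωB97M-V/def2-TZVP//B3LYP-D3(BJ)/def2-SVP in the gas phase. At B3LYP-D3(BJ)/def2-SVP in the gas phase, free energy (harmonic, 1 atm) in place of electronic energy raises the barrier, counted from the separated molecules, by 13.0 kcal/mol. The low modes treated after Grimme give a barrier of 31.8 kcal/mol above the separated molecules, in free energy (low modes after Grimme, 1 atm) at ωB97M-V/def2-TZVP//B3LYP-D3(BJ)/def2-SVP in the gas phase. With the standard state changed, the harmonic treatment yields a barrier of 29.1 kcal/mol above the separated molecules, in free energy (harmonic, 1 M) at ωB97M-V/def2-TZVP//B3LYP-D3(BJ)/def2-SVP in the gas phase. The low-mode treatment at that standard state yields a barrier of 29.9 kcal/mol above the separated molecules, in free energy (low modes after Grimme, 1 M) at ωB97M-V/def2-TZVP//B3LYP-D3(BJ)/def2-SVP in the gas phase.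

Where does the step lead? The step has a reaction energy of -72.1 kcal/mol between the minima at the two ends of the path, in electronic energy at B3LYP-D3(BJ)/def2-SVP in the gas phase. The path also has a reaction energy of -73.2 kcal/mol between the minima at the two ends of the path, in electronic energy at ωB97M-V/def2-TZVP//B3LYP-D3(BJ)/def2-SVP in the gas phase. The two sides have a reaction energy of -76.5 kcal/mol between the separate, relaxed molecules of the two sides, in electronic energy at ωB97M-V/def2-TZVP//B3LYP-D3(BJ)/def2-SVP in the gas phase. The blind forecast of -62.0 kcal/mol for the reaction energy in electronic energy between the separate, relaxed molecules of the two sides at ωB97M-V/def2-TZVP//B3LYP-D3(BJ)/def2-SVP in the gas phase proved 14.5 kcal/mol too high.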